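Begin with me at the reactant end of the path, before any bond has started to change, and put the reaction on the board: `O=[C:7]=[CH:1]Br.Fc1cc(F)cc([CH:9]=[O:6])c1>>O=[C:7]1[C@@H:1](Br)[C@H:9](c2cc(F)cc(F)c2)[O:6]1`. What do you have at the start? Two separate molecules. On the left stands a ketene, a chain of oxygen, C7 and C1 joined by two double bonds in a row. C7 carries that oxygen and is joined to C1, with no further group on it. C1, at the end of the chain, carries one bromine atom and one hydrogen. The second molecule is an aromatic aldehyde. Its carbonyl carbon is C9, its carbonyl oxygen is O6, and the double bond between them is C9-O6. C9 bears one hydrogen and a benzene ring. That ring carries two fluorine atoms, both meta to the aldehyde group, and the two ortho positions bear hydrogen.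

The step drawn here, read from left to right, is a [2+2] cycloaddition of a ketene with a carbonyl compound to a beta-lactone.

What must change to get from those two molecules to the structure on the right? Look at which atoms end up joined. Two bonds form. The new bond C1-C9 joins the carbon with the bromine to the carbon with the aromatic ring. The new bond C7-O6 joins the central carbon of the ketene to the aldehyde oxygen. Does any atom leave? No: every atom on the left reappears on the right. C1-C7 drops to a single bond, and C9-O6 drops to a single bond. The oxygen on C7 stays doubly bonded to it and becomes the carbonyl oxygen of the product.

How large is the new ring? The product holds a four-membered ring. Walk round it and you meet C7, C1, C9, O6 and then C7 again. Now read off the groups. C7 bears the carbonyl oxygen and the ring oxygen O6, which makes it the carbon of a cyclic ester. C1 keeps its bromine and its hydrogen and stands next to C7. C9 keeps its hydrogen and its difluorophenyl ring and stands next to O6. The bromine and the difluorophenyl ring therefore sit on neighbouring ring carbons, and C1 and C9 are both stereocentres in the product as drawn.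

Counted from the complex of the two partners, the energies are electronic, at B3LYP-D3(BJ)/def2-SVP in the gas phase; how far a bond has come is measured by the share made of its change in Wiberg bond order from end to end of the path. The barrier comes to 18.7 kcal/mol, the reaction energy to -24.9 kcal/mol. The saddle point has C1-C9 at 2.55 Å (bond order 0.22) and C7-O6 at 1.63 Å (bond order 0.58). On the mean the two forming bonds have come 39% of their way at the saddle point; the 342 steps of its class computed alike show a median of 34%, eight of ten between 29% and 41%: this step lies inside that span. Halved at the median of their reaction energies, -30.7 kcal/mol, these steps show a median of 32% at the saddle points of the more downhill half and of 36% in the other half: 4 points apart, the more downhill half the less far along, but step by step the tie is weak (a correlation of +0.33 between reaction energy and progress; under +0.50): in this class the two halves do not part clearly; this step is of the less downhill half. Three classes computed alike, in the order of their median reaction energies, each with that median and with the median of how far the bonds have come at its saddle points: 223 steps of the kind a 1,3-dipolar cycloaddition of a nitrone to an alkyne: -43.3 kcal/mol, 31%; this step's own class, 342 steps: -30.7 kcal/mol, 34%; 409 steps of the kind a retro-hetero-Diels-Alder loss of carbon dioxide from a 3,6-dihydro-2-pyranone to a diene: -0.4 kcal/mol, 53%. On a next step of this step's class allow for 7 points to either side of the class's median: eight of ten or more of its steps lie within that.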